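A: In `C[S@:9]([CH2:6][CH:3]=[CH2:8])=[N:7]S(=O)(=O)C1CCC1>>C[S:9][N:7](S(=O)(=O)C1CCC1)[CH2:8][CH:3]=[CH2:6]`, the sulfur S9 on the left carries a methyl group, an allyl chain attached through C6, and a double bond to N7. N7 in turn carries a sulfonyl group with a cyclobutane ring.

B: And which bonds have to change to reach the right-hand side?

A: C8-N7 forms and C6-S9 breaks. C3-C6 rises to a double bond, and C8-C3 and S9-N7 each drop to a single bond. As drawn, from left to right, this step is a [2,3] rearrangement of an allyl sulfilimine to an N-allyl sulfenamide.

B: Where was the geometry found?

A: The saddle point and the minima on both sides were optimised at B3LYP-D3(BJ)/def2-SVP. Every other level is a single point on those geometries.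

B: How high is the barrier then, and how far does the number differ from level to level?

A: Start at home. Here the level is B3LYP-D3(BJ)/def2-SVP in the gas phase, energies are told in electronic energy and a barrier is measured from the reactant at its lowest located minimum, save where something else is named. For this rearrangement the calculation has a barrier of 12.4 kcal/mol above the reactant at its lowest located minimum, in electronic energy at B3LYP-D3(BJ)/def2-SVP in the gas phase.

B: And with the dispersion term taken off?

A: That single point yields a barrier of 13.7 kcal/mol above the reactant at its lowest located minimum, in electronic energy at B3LYP/def2-SVP//B3LYP-D3(BJ)/def2-SVP in the gas phase.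

B: What do the other functionals give on the same structures?

A: The next single point has a barrier of 15.0 kcal/mol above the reactant at its lowest located minimum, in electronic energy at PBE0-D3(BJ)/def2-SVP//B3LYP-D3(BJ)/def2-SVP in the gas phase. Then comes a barrier of 16.9 kcal/mol above the reactant at its lowest located minimum, in electronic energy at M06-2X/6-311+G(d,p)//B3LYP-D3(BJ)/def2-SVP in the gas phase. One of the remaining two gives a barrier of 20.7 kcal/mol above the reactant at its lowest located minimum, in electronic energy at ωB97X-D/def2-TZVP//B3LYP-D3(BJ)/def2-SVP in the gas phase. The other gives a barrier of 20.5 kcal/mol above the reactant at its lowest located minimum, in electronic energy at ωB97M-V/def2-TZVP//B3LYP-D3(BJ)/def2-SVP in the gas phase.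

B: Now the other end of the path. How far down does the sulfenamide lie?

A: The geometry's own level assigns the step a reaction energy that comes to -25.6 kcal/mol between the reactant and the product, each at its lowest located minimum, in electronic energy at B3LYP-D3(BJ)/def2-SVP in the gas phase. Its single point with the dispersion term taken off has a reaction energy that comes to -26.7 kcal/mol between the reactant and the product, each at its lowest located minimum, in electronic energy at B3LYP/def2-SVP//B3LYP-D3(BJ)/def2-SVP in the gas phase. Next stands a reaction energy that comes to -26.0 kcal/mol between the reactant and the product, each at its lowest located minimum, in electronic energy at PBE0-D3(BJ)/def2-SVP//B3LYP-D3(BJ)/def2-SVP in the gas phase, and then a reaction energy that comes to -25.4 kcal/mol between the reactant and the product, each at its lowest located minimum, in electronic energy at M06-2X/6-311+G(d,p)//B3LYP-D3(BJ)/def2-SVP in the gas phase. The final pair consists of a reaction energy that comes to -19.0 kcal/mol between the reactant and the product, each at its lowest located minimum, in electronic energy at ωB97X-D/def2-TZVP//B3LYP-D3(BJ)/def2-SVP in the gas phase and a reaction energy that comes to -19.1 kcal/mol between the reactant and the product, each at its lowest located minimum, in electronic energy at ωB97M-V/def2-TZVP//B3LYP-D3(BJ)/def2-SVP in the gas phase.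

B: Back to the barrier, then, with each level set against the geometry's own. What does the dispersion term do?

A: At B3LYP-D3(BJ)/def2-SVP, in electronic energy, the D3(BJ) dispersion term lowers the barrier, counted from the reactant at its lowest located minimum, by 1.3 kcal/mol.

B: And the other levels, in the same order?

A: From B3LYP-D3(BJ)/def2-SVP to PBE0-D3(BJ)/def2-SVP//B3LYP-D3(BJ)/def2-SVP the barrier, counted from the reactant at its lowest located minimum, rises by 2.6 kcal/mol; both barriers are in electronic energy in the gas phase. Next, from B3LYP-D3(BJ)/def2-SVP to M06-2X/6-311+G(d,p)//B3LYP-D3(BJ)/def2-SVP the barrier, counted from the reactant at its lowest located minimum, rises by 4.5 kcal/mol; both barriers are in electronic energy in the gas phase.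

B: That leaves the last two levels. What separates each of them from the geometry's own?

A: From B3LYP-D3(BJ)/def2-SVP to ωB97X-D/def2-TZVP//B3LYP-D3(BJ)/def2-SVP the barrier, counted from the reactant at its lowest located minimum, rises by 8.3 kcal/mol; both barriers are in electronic energy in the gas phase. Finally, from B3LYP-D3(BJ)/def2-SVP to ωB97M-V/def2-TZVP//B3LYP-D3(BJ)/def2-SVP the barrier, counted from the reactant at its lowest located minimum, rises by 8.1 kcal/mol; both barriers are in electronic energy in the gas phase.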